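`C[CH2:1][OH:6].CC(C)O[C@@H](C)[CH:8]=[O:5]>>C[CH:1]=[O:6].CC(C)O[C@@H](C)[CH2:8][OH:5]`

`C[CH2:1][OH:6].COC(=O)C[C@H](C)[CH:8]=[O:5]>>C[CH:1]=[O:6].COC(=O)C[C@H](C)[CH2:8][OH:5]`

One class holds both reactions shown: taken from left to right as drawn, either one is an uncatalysed transfer of two hydrogens from an alcohol to a carbonyl group.

Both reactions have ethanol on the left-hand side and acetaldehyde on the right-hand side. The partner of ethanol is in each case an aldehyde, with C8 as the carbonyl carbon and O5 as the carbonyl oxygen. The partner of acetaldehyde is the primary alcohol with the same carbon skeleton, in which C8 carries the former H1 and O5 carries the former H6. The right-hand side has the bonds H1-C8 and H6-O5, which the left-hand side does not have. The bonds H1-C1 and O6-H6 are gone. C1-O6 rises to a double bond, and C8-O5 drops to a single bond. The one group that is changed stands on the carbon bonded to C8. In the isopropoxy member this group is isopropoxy, attached through its oxygen; in the (methoxycarbonyl)methyl member it is (methoxycarbonyl)methyl, attached through its methylene carbon. On both sides of each reaction the group sits next to C8, on a carbon whose own bonds are the same in the drawing, and it stands in the molecule that holds C8 and O5. It has no bond to the molecule that holds C1 and O6.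

For both members the reaction energy is taken between the separate, relaxed molecules of the two sides, right-hand side less left-hand side; what is compared throughout is the reaction energy at B3LYP-D3(BJ)/def2-SVP in the gas phase; reaction energies are ranked with their signs, the more negative being the lower, and not ranked at 1.0 kcal/mol or less apart; the structures of reactants and products were optimised once, at B3LYP-D3(BJ)/def2-SVP, and their harmonic frequencies come from that level too; the conditions behind a free energy are an ideal gas at 1 atm for each molecule, and 298.15 K.

The reaction energies in electronic energy are -5.2 kcal/mol (the isopropoxy member) and -3.4 kcal/mol (the (methoxycarbonyl)methyl member); the two differ by 1.8 kcal/mol, with the isopropoxy member the lower.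

The isopropoxy member's reaction energy in free energy amounts to -4.6 kcal/mol, the (methoxycarbonyl)methyl member's to -2.0 kcal/mol; the difference comes to 2.6 kcal/mol, and the lower value belongs to the isopropoxy member.

The (methoxycarbonyl)methyl member's reaction energy less the isopropoxy member's equals the energy of an exchange on paper, in which the (methoxycarbonyl)methyl member's reaction runs forwards and the isopropoxy member's backwards.

The isopropoxy member's reaction energy shifts by +0.6 kcal/mol between electronic energy and free energy; the (methoxycarbonyl)methyl member's shifts by +1.4 kcal/mol; the difference between the two changes by 0.8 kcal/mol, from +1.8 kcal/mol to +2.6 kcal/mol.

From 215 reactions of this class 242 pairs were formed and counted: a reaction energy shifts by 0.9 kcal/mol in the median, a difference by 0.4 kcal/mol (sizes only); eight in ten differences change by 0.9 kcal/mol at most; a lower member can be named in electronic energy in 153 pairs: in free energy the same member is lower in 142, the other in none, and the call is too close in 11; this pair is part of that count.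

For a pair of the class that was not counted, the difference in electronic energy serves as the estimate in free energy, to within 0.9 kcal/mol eight times out of ten; the lower member stays the lower in 142 of 153 pairs that can be ranked; the 0.4 kcal/mol of a difference compares with 0.9 kcal/mol for a reaction energy on its own: at least double; agreement between the two settings is counted; the accuracy of the harmonic treatment is a separate matter.

The rule, applied to this pair, misses by 0.8 kcal/mol, within the 0.9 kcal/mol allowed; and the isopropoxy member keeps the lower reaction energy from electronic energy to free energy.

How often such an estimate holds was counted on some computed cases of the class; for further cases it may hold less often.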